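`COC(=O)c1ccc([C@:9]2(C)[CH2:7][C:4](=O)[O:2]2)cc1`

Take the bonds C7-C4 and C9-O2 in this reaction as drawn, `COC(=O)c1ccc([C@:9]2(C)[CH2:7][C:4](=O)[O:2]2)cc1>>COC(=O)c1ccc([C:9](C)=[CH2:7])cc1.O=[C:4]=[O:2]`: both have to break. As drawn, from left to right, this step is a loss of carbon dioxide from a beta-lactone ([2+2] cycloreversion to an alkene).

What do you have on the left? One molecule: a benzene ring carrying two groups opposite each other. One group is a methyl ester. The other is a four-membered ring, attached to the benzene ring through C9. Walk round that ring and you meet C9, C7, C4 and O2, and O2 closes it back to C9.

What sits at each of these atoms? C9 carries the benzene ring and a methyl group beyond its two ring bonds, four different partners in all, and the drawing gives it a defined configuration. C7 is a methylene carbon. C4 is the carbonyl carbon of the lactone, with an oxygen outside the ring double-bonded to it. O2 has just its two ring bonds.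

And on the right? Two molecules. One is an alkene, with C7 as its terminal methylene and C9 now bearing three partners, its configuration mark gone. The other is carbon dioxide, built from C4, O2 and the carbonyl oxygen.

Which bonds are new on the product side? C7-C9 rises to a double bond, and O2-C4 rises to a double bond. Where do the ring atoms end up? With C7-C4 and C9-O2 gone, they divide into two pairs: C9 with C7 in the alkene, C4 with O2 in carbon dioxide.

The geometries come from B3LYP-D3(BJ)/def2-SVP and stay the same at both levels; the energies are electronic, in the gas phase; reaction energies are differences between the separate, relaxed molecules of the two sides. This step's reaction energy reads -8.7 kcal/mol at B3LYP-D3(BJ)/def2-SVP and -7.1 kcal/mol at ωB97M-V/def2-TZVP: the reaction energy shifts by +1.6 kcal/mol. For this class (172 counted steps), the median shift is +1.2 kcal/mol and eight of ten fall between +0.3 kcal/mol and +1.7 kcal/mol; this step is among those counted and lies inside that span. Given a further step of the class, add 1.2 kcal/mol to its reaction energy at B3LYP-D3(BJ)/def2-SVP to estimate the one at ωB97M-V/def2-TZVP; 0.9 kcal/mol is the margin, as far as that span reaches from the median; that margin is on the change of level alone. For this step the rule yields -8.7 kcal/mol plus 1.2 kcal/mol, that is -7.5 kcal/mol; the value computed at ωB97M-V/def2-TZVP is -7.1 kcal/mol; the two values lie 0.4 kcal/mol apart, inside the margin.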